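Let us start with what stands on the board. In `CC(=O)/[CH:5]=[N+:6](/C)[O-:8]` the carbon C5 carries an acetyl group and one hydrogen, N6 carries a methyl group and a formal positive charge, and O8 carries the formal negative charge. In `CC(=O)O[CH:7]=[CH2:2]` the carbon C7 bears the acetoxy group, while C2 is a plain methylene end. The product `CC(=O)O[C@@H:7]1[O:8][N:6](C)[C@@H:5](C(C)=O)[CH2:2]1` is a five-membered ring. To get there, C5-C2 forms and O8-C7 forms, C5-N6 drops to a single bond, and C2-C7 drops to a single bond as well. At the saddle point the reacting atoms form a ring of five atoms, in the endo arrangement, with the carbonyl of the acetyl group on C5 s-trans to the C5-N6 bond.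

So we have one saddle point. How high is it, and what do we mean when we say how high? Which kind of energy do we quote, and at which level?

We fix a convention before we write down any energy: unless something else is named, an energy here is an electronic energy at ωB97M-V/def2-TZVP on geometries from B3LYP-D3(BJ)/def2-SVP in the gas phase, and a barrier is counted from the separated molecules. On that footing the calculation gives a barrier of 16.3 kcal/mol in electronic energy above the separated molecules at ωB97M-V/def2-TZVP//B3LYP-D3(BJ)/def2-SVP in the gas phase.

Now we walk through the kinds of energy. Zero-point energy is the vibrational energy that a molecule keeps even in its ground vibrational state. With it included we have a barrier of 17.8 kcal/mol in electronic energy with zero-point energy above the separated molecules at ωB97M-V/def2-TZVP//B3LYP-D3(BJ)/def2-SVP in the gas phase. Next on the board comes a barrier of 17.0 kcal/mol in enthalpy above the separated molecules at ωB97M-V/def2-TZVP//B3LYP-D3(BJ)/def2-SVP in the gas phase. What does the free energy do to this? We find that going from electronic energy to free energy (harmonic, 1 atm) at B3LYP-D3(BJ)/def2-SVP in the gas phase raises the barrier, counted from the separated molecules, by 14.9 kcal/mol. Written as a barrier, this step has a barrier of 31.2 kcal/mol in free energy (harmonic, 1 atm) above the separated molecules at ωB97M-V/def2-TZVP//B3LYP-D3(BJ)/def2-SVP in the gas phase. Changing the standard state, we write a barrier of 29.3 kcal/mol in free energy (harmonic, 1 M) above the separated molecules at ωB97M-V/def2-TZVP//B3LYP-D3(BJ)/def2-SVP in the gas phase.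

Then the level of theory, on the same geometries. Side by side, keeping the structures of the saddle point and of the minima on both sides as B3LYP-D3(BJ)/def2-SVP gave them, the barrier in electronic energy above the separated molecules in the gas phase is 10.3 kcal/mol at B3LYP-D3(BJ)/def2-SVP, 19.6 kcal/mol at B3LYP/6-31G(d), 9.2 kcal/mol at PBE0-D3(BJ)/def2-SVP, 14.5 kcal/mol at PBE0-D3(BJ)/def2-TZVP and 16.3 kcal/mol at ωB97M-V/def2-TZVP. Against the geometry's own level, going from B3LYP-D3(BJ)/def2-SVP to B3LYP/6-31G(d)//B3LYP-D3(BJ)/def2-SVP, in electronic energy in the gas phase, raises the barrier, counted from the separated molecules, by 9.3 kcal/mol. For the next functional, going from B3LYP-D3(BJ)/def2-SVP to PBE0-D3(BJ)/def2-SVP//B3LYP-D3(BJ)/def2-SVP, in electronic energy in the gas phase, lowers the barrier, counted from the separated molecules, by 1.1 kcal/mol, whereas going from B3LYP-D3(BJ)/def2-SVP to PBE0-D3(BJ)/def2-TZVP//B3LYP-D3(BJ)/def2-SVP, in electronic energy in the gas phase, raises the barrier, counted from the separated molecules, by 4.2 kcal/mol.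

One entry is still open, the treatment of the low modes. With it the computed value is a barrier of 31.9 kcal/mol in free energy (low modes after Grimme, 1 atm) above the separated molecules at ωB97M-V/def2-TZVP//B3LYP-D3(BJ)/def2-SVP in the gas phase.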